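Here is the reaction I have to think through: `n1c(C)nc(c2cc(CN(c3ccc(C#N)c(c3)C(F)(F)F)C[C:5]#[CH:8])ccc12)O.c1cc(OC)ccc1[N:1]=[N+:6]=[N-:3]>>c1c(C(F)(F)F)c(C#N)ccc1N(Cc1cc2c(O)nc(C)nc2cc1)C[c:5]1[n:3][n:6][n:1]([cH:8]1)-c1ccc(cc1)OC`. The forecaster thought that the alkyne had nothing to activate it. The forecaster had the structures, the bonds that change, the method and the questions, and no number. The reaction is a cycloaddition of an azide to a terminal alkyne that gives the 1,4-triazole.

I read the drawing before anything else. C8 is the terminal alkyne carbon and carries the hydrogen. C5 carries the methylene group joined to the amine nitrogen. N1 carries the anisyl ring. N6 is the central azide nitrogen and N3 is the terminal one. C8-N1 forms. C5-N3 forms. The product holds a five-membered ring.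

Now the height of the barrier. The forecaster reasoned that the lone pair of the amine nitrogen would be tied up by the aryl ring with its cyano and trifluoromethyl groups. It thought that the para-methoxy group should have only a small effect on the barrier. It argued that the main cost would be bending the azide and the alkyne out of linearity. It also reasoned that the barrier would include the loss of the contact that holds the partners together. It expected a barrier slightly above that of small model azides.

Then the two new bonds. The forecaster expected them to differ mildly in length. It reasoned that the bond to C8 should be the shorter because that carbon would be open to attack. It expected the bond to C5 to be longer, held back by the substituent on that carbon.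

That is the reasoning. I commit to it as it stands and turn to the calculation. I take one item at a time.

OrbMol v2 (a neural network potential) provided both energies and geometries. The potential was built to copy ωB97M-V/def2-TZVPD. A small network taught on related steps at the potential's target DFT level corrected both geometries and energies. Gas-phase electronic energy is meant, counted from the complex of both partners.

Height comes first. The computation returns a barrier that comes to 24.1 kcal/mol. The blind guess of 22.0 kcal/mol for the barrier turned out 2.1 kcal/mol too low. A single conformer and arrangement of the partners was followed, and a lower one is not ruled out.

Next I want the energy of the whole step. Here it is an energy of reaction of -66.4 kcal/mol between the path's two minima.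

Now the product side, for reference. The computed structure has C8-N1 measuring 1.35 Å in the path's last minimum and a C5-N3 distance of 1.36 Å at the path's product end.

A word on the scale for the bonds: GFN2-xTB yielded the Wiberg bond orders and the charges. I look at the old bonds before the new ones. The alkyne carbons show a C8-C5 bond order of 2.58 at the transition state. The azide chain shows an N1-N6 bond order of 1.45 and an N6-N3 bond order of 2.07.

Now the new bond at the terminal carbon. The saddle point has a C8-N1 separation of 2.13 Å. The forecast of 2.08 Å for C8-N1 turned out 0.05 Å too short. The same picture gives a C8-N1 bond order of 0.25.

The other new bond is my final item. The saddle point has a C5-N3 bond order of 0.28 and a C5-N3 distance of 2.12 Å. The guess of 2.22 Å for C5-N3 turned out 0.10 Å too long.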